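`CC(C)O[c:6]1[n:2][n:4][cH:3][n:1][n:5]1.CO[C:7]#[CH:8]`

Look first at what sits on the atoms that will react. The ring on the left has six atoms, four of them nitrogen. Its carbon C6 carries an isopropoxy group through oxygen, and its other carbon, C3, carries a hydrogen. In the second molecule, C7 and C8 are joined by a triple bond. C7 carries a methoxy group and C8 a hydrogen. Here is the step as drawn: `CC(C)O[c:6]1[n:2][n:4][cH:3][n:1][n:5]1.CO[C:7]#[CH:8]>>CO[C:7]1=[CH:8][C@@:6]2(OC(C)C)[N:2]=[N:4][C@@H:3]1[N:1]=[N:5]2`.

As drawn, from left to right, this step is a Diels-Alder reaction of an azine with an alkyne.

Which bonds form? Read the product and you find two new ones, C6-C8 and C3-C7. C7 and C8 stay joined, now by a double bond, and the product is drawn with N2-N4 and N5-N1 as double bonds.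

What barrier would you expect from these structures alone? The forecaster reasoned that the ring would be the electron-poor partner and that the methoxy group would push electron density into the triple bond. That match was expected to favour the reaction. The forecaster argued that the isopropoxy group on C6 would blunt the ring's electrophilicity. It reasoned that bending a linear triple bond would cost distortion energy. A barrier was then guessed from the balance of these effects. And the energy of the reaction? The forecaster reasoned that the new bonds would outweigh the lost pi bonds and that the ring would have little stabilization to lose. It expected the bicyclic product to give back part of that gain.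

So how high is the climb? Unless something else is named, an energy here is an electronic energy at ωB97M-V/def2-TZVP on geometries from B3LYP-D3(BJ)/def2-SVP in the gas phase and a barrier is counted from the separated molecules. For this saddle point the calculation gives a barrier of 18.1 kcal/mol in electronic energy above the separated molecules at ωB97M-V/def2-TZVP//B3LYP-D3(BJ)/def2-SVP in the gas phase. The blind forecast of 18.0 kcal/mol for the barrier in electronic energy above the separated molecules at ωB97M-V/def2-TZVP//B3LYP-D3(BJ)/def2-SVP in the gas phase came out 0.1 kcal/mol too low, which counts as a hit.

What happens if you change the method and keep the geometries? Level after level on the same structures (the saddle point and the minima on both sides, from B3LYP-D3(BJ)/def2-SVP), the barrier in electronic energy above the separated molecules in the gas phase reads 14.6 kcal/mol at B3LYP-D3(BJ)/def2-SVP, 16.5 kcal/mol at M06-2X/6-311+G(d,p), 14.5 kcal/mol at M06-2X/6-31G(d) and 18.1 kcal/mol at ωB97M-V/def2-TZVP. Now take the geometry's own level as your reference. In electronic energy in the gas phase, the change from B3LYP-D3(BJ)/def2-SVP to M06-2X/6-311+G(d,p)//B3LYP-D3(BJ)/def2-SVP raises the barrier, counted from the separated molecules, by 1.9 kcal/mol. Against that same reference, in electronic energy in the gas phase, the change from B3LYP-D3(BJ)/def2-SVP to M06-2X/6-31G(d)//B3LYP-D3(BJ)/def2-SVP moves the barrier, counted from the separated molecules, by 0.1 kcal/mol: the two values count as about the same.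

And if a continuum surrounds the molecules? Going from the gas phase to a conductor-like polarizable continuum model of acetonitrile at B3LYP-D3(BJ)/def2-SVP, in electronic energy, raises the barrier, counted from the separated molecules, by 1.3 kcal/mol. With the second model of that solvent, going from the gas phase to the SMD (solvation model based on density) continuum model of acetonitrile at B3LYP-D3(BJ)/def2-SVP, in electronic energy, raises the barrier, counted from the separated molecules, by 2.8 kcal/mol. Now change the solvent and compare the two models once again. Going from the gas phase to a conductor-like polarizable continuum model of toluene at B3LYP-D3(BJ)/def2-SVP, in electronic energy, moves the barrier, counted from the separated molecules, by 0.8 kcal/mol: the two values count as about the same. Beside it stands the second model: going from the gas phase to the SMD (solvation model based on density) continuum model of toluene at B3LYP-D3(BJ)/def2-SVP, in electronic energy, raises the barrier, counted from the separated molecules, by 2.9 kcal/mol.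

Where does the step lead? The step has a reaction energy that comes to -32.2 kcal/mol in electronic energy between the minima at the two ends of the path at B3LYP-D3(BJ)/def2-SVP in the gas phase. It shows a reaction energy that comes to -35.6 kcal/mol in electronic energy between the minima at the two ends of the path at ωB97M-V/def2-TZVP//B3LYP-D3(BJ)/def2-SVP in the gas phase. The calculation adds a reaction energy that comes to -44.6 kcal/mol in electronic energy between the separate, relaxed molecules of the two sides at ωB97M-V/def2-TZVP//B3LYP-D3(BJ)/def2-SVP in the gas phase. The blind forecast of -27.0 kcal/mol for the reaction energy in electronic energy between the separate, relaxed molecules of the two sides at ωB97M-V/def2-TZVP//B3LYP-D3(BJ)/def2-SVP in the gas phase came out 17.6 kcal/mol too high.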